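We begin with what the forecaster could see and what it could not: the structures, the bonds that change, the level and the medium were in front of it, and no number of the calculation was. Let us put the same thing on our board. The reaction, with labels on the reacting atoms, is `CC(C)[C@@H:1]1[C:7](=O)[CH:3]=[C:9]1Cl>>CC(C)/[CH:1]=[C:9](/Cl)[CH:3]=[C:7]=O`.

Let us read it slowly. The ring on the left has four atoms: C1, C7, C3 and C9. C1 carries the isopropyl group and one hydrogen, C7 carries the carbonyl oxygen, C3 carries a hydrogen and C9 carries the chlorine. C3 and C9 share the ring double bond as drawn. On the right the ring is gone, and we have an open chain: the isopropyl group on C1, then C9 with its chlorine, then C3, then C7 with its oxygen. The C7-C1 bond breaks, C9-C1 rises to a double bond, C7-C3 rises to a double bond and C3-C9 drops to a single bond. Of the four bonds that change, only C7-C1 is lost. C7 ends up between C3 and its oxygen, doubly bound to both. No energy, no distance and no charge can be read off these lines, and that is the position the forecaster starts from.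

As drawn, from left to right, this step is an electrocyclic ring opening of a cyclobutenone to a vinylketene.

Let us follow the reasoning that came from those structures. The forecaster reasoned that the four-membered ring and the carbonyl group should make the opening comparatively easy for a thermal step. The forecaster argued that a full carbon-carbon sigma bond would still have to be cleaved. The forecaster pictured a stretched and twisted transition state with the groups on C1 rotating about the breaking bond. The forecaster inferred from the drawn product that the isopropyl group rotated inward and the hydrogen outward. The forecaster argued that an alkyl group of that size should prefer to rotate outward. Forcing it inward should push the barrier above that of the simple parent opening. The chlorine on C9 was thought to do little to the barrier either way. The forecaster concluded with a figure for the free energy barrier. The forecaster judged that C7-C1 should be stretched well beyond a normal single bond and not yet severed. The forecaster expected the twist to be about midway, and it concluded that the transition state should be central.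

Now we open the calculation. What follows is free energy (low modes after Grimme, 1 atm) at ωB97M-V/def2-TZVP on geometries from B3LYP-D3(BJ)/def2-SVP in the gas phase wherever nothing else is named, with each barrier counted from the minimum at the reactant end of the path. Before the height itself, we ask what a surrounding medium does to it. Going from the gas phase to the SMD (solvation model based on density) continuum model of acetonitrile at B3LYP-D3(BJ)/def2-SVP, in electronic energy, raises the barrier, counted from the reactant at its lowest located minimum, by 1.6 kcal/mol. With the other solvent, going from the gas phase to the SMD (solvation model based on density) continuum model of toluene at B3LYP-D3(BJ)/def2-SVP, in electronic energy, raises the barrier, counted from the reactant at its lowest located minimum, by 1.1 kcal/mol.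

We come back to the height of the climb. On the geometries optimised at B3LYP-D3(BJ)/def2-SVP, the saddle point's and those of the minima on both sides, the barrier in free energy (low modes after Grimme, 1 atm) above the minimum at the reactant end of the path in the gas phase comes to 25.0 kcal/mol at B3LYP-D3(BJ)/def2-SVP, 28.1 kcal/mol at PBE0-D3(BJ)/def2-SVP, 30.4 kcal/mol at ωB97X-D/def2-SVP, 28.4 kcal/mol at ωB97X-D/def2-TZVP and 27.9 kcal/mol at ωB97M-V/def2-TZVP. The blind forecast of 33.0 kcal/mol for the barrier in free energy (low modes after Grimme, 1 atm) above the minimum at the reactant end of the path at ωB97M-V/def2-TZVP//B3LYP-D3(BJ)/def2-SVP in the gas phase was 5.1 kcal/mol too high. Across the whole step we have a reaction energy in free energy (low modes after Grimme, 1 atm) between the minima at the two ends of the path at ωB97M-V/def2-TZVP//B3LYP-D3(BJ)/def2-SVP in the gas phase that comes to -1.5 kcal/mol.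

We turn to the bond that has to go. The optimised reactant has a C7-C1 distance of 1.57 Å at the reactant end of the path, and the saddle point has a C7-C1 distance of 2.14 Å at the transition state. The forecast of 2.15 Å for C7-C1 was 0.01 Å too long, which counts as a hit.

How far has each bond come at the saddle point? Charges are IAO charges and bond orders are Wiberg bond orders in the IAO basis, at B3LYP-D3(BJ)/def2-SVP. We take the two atoms of the breaking bond, then the bonds themselves. C7 shows a charge of 0.38 e on C7 at the reactant end of the path and a charge of 0.40 e on C7 at the transition state. C1 shows a charge of -0.15 e on C1 at the reactant end of the path and a charge of -0.22 e on C1 at the transition state. The bond that is going and the one growing toward the ketene appear as C7-C1 with a bond order of 0.40 and C7-C3 with a bond order of 1.34. The remaining pair shows C9-C1 with a bond order of 1.33 and C3-C9 with a bond order of 1.37. Along the path the bonds change in one stage. C7-C1 has covered 59% of the way to its product bond order at the transition state. The blind forecast that the transition state would be central holds: this is a central transition state.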